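As drawn in `FC(F)(F)/[CH:9]=[CH:8]/[CH:2]=[CH2:1].O=C/[CH:6]=[CH:7]/C(F)(F)F>>O=C[C@H:6]1[CH2:1][CH:2]=[CH:8][C@H:9](C(F)(F)F)[C@@H:7]1C(F)(F)F`, a trifluoromethyl group sits on C9, at one end of the diene, and the other end, C1, is a bare methylene carbon. Between them the chain runs C1, C2, C8, C9, with double bonds at C1-C2 and C8-C9 and a single bond at C2-C8. The partner is an aldehyde with a carbon-carbon double bond next to its formyl group: C6 carries the formyl group, and C7, the other carbon of that double bond, carries a second trifluoromethyl group. C1-C6 forms, joining the methylene end to the formyl-bearing carbon, and C9-C7 forms, joining the two carbons that each carry a trifluoromethyl group. In the same step C1-C2, C8-C9 and C6-C7 each drop to a single bond, and C2-C8 rises to a double bond. At the transition state the reacting atoms form a ring of six atoms; this path is exo, with the formyl group as the reference, and s-cis, the oxygen of the formyl group standing on the same side of its bond to C6 as the double bond C6-C7. The product has a new ring of six carbons, with a formyl group on C6, trifluoromethyl groups on the neighbours C7 and C9, and C1 as a ring methylene. We have computed 36 reactions of this reaction's class ourselves and counted them into a card (a summary in numbers, counted over reactions of one class); as drawn, each of them is a Diels-Alder reaction; they all pair a 1-substituted open-chain diene with an (E)-1,2-disubstituted alkene; where a reaction has more than one path, the card counts the one that puts the dienophile's carbonyl, cyano or nitro group on its double bond exo (away from the diene's inner carbons) and places the carbon that bears it 1,3 to the diene's substituted carbon on the new ring; they have 12 to 16 non-hydrogen atoms in all. Measured from the separated molecules, every barrier here is an electronic energy at ωB97M-V/def2-TZVP//B3LYP-D3(BJ)/def2-SVP in the gas phase. Half of the card's barriers lie under 18.3 kcal/mol, half over it; the middle eight tenths reach from 15.5 kcal/mol to 21.2 kcal/mol. Estimating each member by the median of all the others gives a mean absolute error of 1.9 kcal/mol, and 58% of the members come out within two kcal/mol. This reaction's own estimate, made without it, is 18.5 kcal/mol. For this reaction the calculation gives a barrier of 17.1 kcal/mol. Held against the range that eight in ten of the card's barriers fill, this barrier lies inside it. At 1.4 kcal/mol too high, the estimate's miss is smaller than the card's mean error of 1.9 kcal/mol. The card tells the two forming bonds by their length: in each of its reactions the shorter one and the longer one; at the saddle point, the shorter forming bond (C9-C7 here): between 2.11 Å and 2.21 Å in eight of ten of the card's reactions, 2.16 Å by the card's estimate, 2.14 Å in the calculation; the longer forming bond (C1-C6 here): between 2.24 Å and 2.40 Å in eight of ten of the card's reactions, 2.33 Å by the card's estimate, 2.40 Å in the calculation.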